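The ring of atoms in which the bonds change comes first. I write the step down: `COC(OC)/[C:6](C)=[S+:9]/[O-:4].FC(F)(F)[C:3]#[C:5]C(F)(F)F>>COC(OC)[C@:6]1(C)[S:9][O:4][C:5](C(F)(F)F)=[C:3]1C(F)(F)F`. I count the reacting atoms at the saddle point: C6, S9, O4, C5 and C3. That is a ring of five atoms. Now the drawn bonds. Two bonds form, C6-C3 and O4-C5. C6-S9 drops to a single bond. C3-C5 is a triple bond on the left and a double bond in the ring on the right. C6 carries a methyl group and a carbon with two methoxy groups. C3 and C5 each carry a trifluoromethyl group. The step drawn here, read from left to right, is a 1,3-dipolar cycloaddition of a sulfine (a thiocarbonyl oxide) to an alkyne.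

I have three questions. How high is the barrier? How much energy does the step release? How far do these numbers differ from level to level?

I settle the geometries next. The saddle point and the minima on both sides were optimised at B3LYP-D3(BJ)/def2-SVP. Every other level here is a single point on those geometries. The level is B3LYP-D3(BJ)/def2-SVP in the gas phase and the energies are given in electronic energy, unless something else is named; a barrier is counted from the separated molecules.

I begin at the level of the geometries. The calculation puts this step at a 4.4 kcal/mol barrier in electronic energy above the separated molecules at B3LYP-D3(BJ)/def2-SVP in the gas phase. For the two sides I write down a -69.9 kcal/mol reaction energy in electronic energy between the separate, relaxed molecules of the two sides at B3LYP-D3(BJ)/def2-SVP in the gas phase.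

I take the dispersion term next. It is the one thing that separates the next level from the first. Here I get a 14.8 kcal/mol barrier in electronic energy above the separated molecules at B3LYP/def2-SVP//B3LYP-D3(BJ)/def2-SVP in the gas phase. The two sides come to a -59.2 kcal/mol reaction energy in electronic energy between the separate, relaxed molecules of the two sides at B3LYP/def2-SVP//B3LYP-D3(BJ)/def2-SVP in the gas phase. At B3LYP-D3(BJ)/def2-SVP, in electronic energy, the D3(BJ) dispersion term lowers the barrier, counted from the separated molecules, by 10.4 kcal/mol.

Now I turn to the basis set. It changes, and the rest of the level stays. I note a 4.7 kcal/mol barrier in electronic energy above the separated molecules at B3LYP-D3(BJ)/6-31G(d)//B3LYP-D3(BJ)/def2-SVP in the gas phase. Its two sides give a -67.8 kcal/mol reaction energy in electronic energy between the separate, relaxed molecules of the two sides at B3LYP-D3(BJ)/6-31G(d)//B3LYP-D3(BJ)/def2-SVP in the gas phase. In electronic energy in the gas phase, the change from B3LYP-D3(BJ)/def2-SVP to B3LYP-D3(BJ)/6-31G(d)//B3LYP-D3(BJ)/def2-SVP moves the barrier, counted from the separated molecules, by 0.3 kcal/mol, which counts as about the same.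

Then I bring in another functional, and another basis set with it. This single point yields a 14.4 kcal/mol barrier in electronic energy above the separated molecules at PBE0-D3(BJ)/def2-TZVP//B3LYP-D3(BJ)/def2-SVP in the gas phase. The two sides stand at a -55.3 kcal/mol reaction energy in electronic energy between the separate, relaxed molecules of the two sides at PBE0-D3(BJ)/def2-TZVP//B3LYP-D3(BJ)/def2-SVP in the gas phase. In electronic energy in the gas phase, the change from B3LYP-D3(BJ)/def2-SVP to PBE0-D3(BJ)/def2-TZVP//B3LYP-D3(BJ)/def2-SVP raises the barrier, counted from the separated molecules, by 10.1 kcal/mol.

One functional remains, on that same basis set. I record a 15.2 kcal/mol barrier in electronic energy above the separated molecules at ωB97M-V/def2-TZVP//B3LYP-D3(BJ)/def2-SVP in the gas phase. For its two sides I have a -57.3 kcal/mol reaction energy in electronic energy between the separate, relaxed molecules of the two sides at ωB97M-V/def2-TZVP//B3LYP-D3(BJ)/def2-SVP in the gas phase. In electronic energy in the gas phase, the change from B3LYP-D3(BJ)/def2-SVP to ωB97M-V/def2-TZVP//B3LYP-D3(BJ)/def2-SVP raises the barrier, counted from the separated molecules, by 10.8 kcal/mol.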